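`COC/[CH:7]=[S+:8]/[O-:2].COC(=O)C[C:5]#[CH:9]`

Let us start with the ring of reacting atoms at the saddle point: five atoms, C7, S8, O2, C9 and C5. Before we say anything about that ring, we write the whole step on the board: `COC/[CH:7]=[S+:8]/[O-:2].COC(=O)C[C:5]#[CH:9]>>COC[C@H:7]1[S:8][O:2][CH:9]=[C:5]1CC(=O)OC`.

The step drawn here, read from left to right, is a 1,3-dipolar cycloaddition of a sulfine (a thiocarbonyl oxide) to an alkyne.

Take the left side slowly. C7 carries a hydrogen and a methoxymethyl arm, and it is double-bonded to S8. S8 in turn carries O2, with a formal plus on S8 and a formal minus on O2. In the other reactant, `[CH:9]#[C:5]CC(=O)OC`, C5 and C9 are the two alkyne carbons. C9 is the terminal carbon with its hydrogen, and C5 bears the methylene that leads to the ester group. Now we read across to the right side. C7-C5 forms and O2-C9 forms, so two new bonds close a five-membered ring. C7-S8 drops to a single bond, C5-C9 goes from triple to double as drawn, and neither S8 nor O2 keeps a formal charge.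

The saddle point and the minima on both sides are optimised at B3LYP-D3(BJ)/def2-SVP in the gas phase, and every other level here is a single point on those geometries. What do we want to know? How high is the barrier for this step at each level? How large is the reaction energy? And how far apart do the levels put these numbers?

Energies are given in electronic energy at B3LYP-D3(BJ)/def2-SVP in the gas phase and a barrier is counted from the separated molecules, unless something else is named. The optimised saddle point comes out with a 7.5 kcal/mol barrier in electronic energy above the separated molecules at B3LYP-D3(BJ)/def2-SVP in the gas phase. The first single point gives a 13.6 kcal/mol barrier in electronic energy above the separated molecules at M06-2X/6-311+G(d,p)//B3LYP-D3(BJ)/def2-SVP in the gas phase. The second single point gives a 12.8 kcal/mol barrier in electronic energy above the separated molecules at ωB97X-D/def2-SVP//B3LYP-D3(BJ)/def2-SVP in the gas phase.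

Now the product, `COC[C@H]1SOC=C1CC(=O)OC`, set against the two reactants. The optimised minima yield a reaction energy that comes to -70.1 kcal/mol in electronic energy between the separate, relaxed molecules of the two sides at B3LYP-D3(BJ)/def2-SVP in the gas phase. From the first single point we get a reaction energy that comes to -66.0 kcal/mol in electronic energy between the separate, relaxed molecules of the two sides at M06-2X/6-311+G(d,p)//B3LYP-D3(BJ)/def2-SVP in the gas phase. The second single point brings a reaction energy that comes to -74.1 kcal/mol in electronic energy between the separate, relaxed molecules of the two sides at ωB97X-D/def2-SVP//B3LYP-D3(BJ)/def2-SVP in the gas phase.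

Back to the barrier, and now we write the differences on the board, taking the levels in the same order. In electronic energy in the gas phase, the change from B3LYP-D3(BJ)/def2-SVP to M06-2X/6-311+G(d,p)//B3LYP-D3(BJ)/def2-SVP raises the barrier, counted from the separated molecules, by 6.1 kcal/mol. For the second single point, in electronic energy in the gas phase, the change from B3LYP-D3(BJ)/def2-SVP to ωB97X-D/def2-SVP//B3LYP-D3(BJ)/def2-SVP raises the barrier, counted from the separated molecules, by 5.3 kcal/mol. Outside that comparison, ωB97M-V/def2-TZVP, which benchmarks usually find more accurate, gives this step a barrier of 19.9 kcal/mol and a reaction energy of -55.5 kcal/mol on the same geometries.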